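`N#CC[N:6]=[N+:3]=[N-:7].COC(=O)C[C:8]#[C:5]C>>COC(=O)C[c:8]1[n:7][n:3][n:6](CC#N)[c:5]1C`

`N#CC[N:6]=[N+:3]=[N-:7].COc1cccc([C:8]#[C:5]C)c1>>COc1cccc(-[c:8]2[n:7][n:3][n:6](CC#N)[c:5]2C)c1`

Each of the two reactions drawn here, read from left to right, is a 1,3-dipolar cycloaddition of an azide to an alkyne.

Both the (methoxycarbonyl)methyl member and the 3-methoxyphenyl member use the same azide, and in both the alkyne carries a methyl group on C5. The azide is a chain of three nitrogens, with N3 in the middle, N7 at the free end and N6 holding a cyanomethyl group, a methylene joined to a cyano group. The triple bond of the alkyne runs between C5 and C8. The bond work is the same in both reactions: N6-C5 forms and N7-C8 forms, and the two ends of the azide close onto the two alkyne carbons. As drawn, no bond breaks and no atom is lost. N6-N3, N3-N7 and C5-C8 stay in place as bonds of the new ring.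

The one change is the group on C8, an atom that takes part in a new bond. In the (methoxycarbonyl)methyl member, C8 holds a methylene that carries a methyl ester, and the ester carbonyl carbon stands one carbon away from C8. In the 3-methoxyphenyl member, C8 is joined directly to a benzene ring, with a methoxy group meta to that link. Each product is a triazole, a ring of five atoms: C8, N7, N3, N6 and C5. N6 keeps the cyanomethyl group, C5 the methyl group and C8 the group that differs.

All barriers here come from one level, B3LYP-D3(BJ)/def2-SVP, in the gas phase; both members' barriers are counted from the separated molecules; a gap is called only where it is larger than 1.0 kcal/mol; both kinds of energy rest on the geometries computed at B3LYP-D3(BJ)/def2-SVP, and the harmonic frequencies are computed there too; the free energies are for 298.15 K, each molecule taken as an ideal gas at 1 atm; at the saddle point the two molecules move as one: of two molecules' translation and rotation only one molecule's is left, and the free energy counts that loss where the electronic energy does not.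

The (methoxycarbonyl)methyl member comes to a barrier of 12.0 kcal/mol in electronic energy, the 3-methoxyphenyl member to one of 14.8 kcal/mol; the gap is 2.8 kcal/mol, and the lower barrier is the (methoxycarbonyl)methyl member's.

In free energy the barrier is 25.6 kcal/mol for the (methoxycarbonyl)methyl member and 28.1 kcal/mol for the 3-methoxyphenyl member; the gap is 2.5 kcal/mol, and the lower barrier is the (methoxycarbonyl)methyl member's.

Between electronic energy and free energy the two barriers move by +13.6 kcal/mol (the (methoxycarbonyl)methyl member) and +13.3 kcal/mol (the 3-methoxyphenyl member): the gap (the 3-methoxyphenyl member's barrier less the (methoxycarbonyl)methyl member's) goes from +2.8 kcal/mol to +2.5 kcal/mol and so moves by 0.3 kcal/mol.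

Taking the counted pairs of the class together, 510 pairs of 385 reactions, a gap moves by 0.5 kcal/mol in the median where a barrier moves by 12.4 kcal/mol (sizes alone), and by 1.0 kcal/mol or less in eight pairs of ten; among the 267 pairs with a called gap in electronic energy the order is the same in free energy for 201, the other way round for 3 and too close to call for 63; this pair is among those counted.

If a further pair of this class is in question, carry the gap over from electronic energy to free energy unchanged and allow 1.0 kcal/mol, which covers eight cases of ten; a single barrier is another matter: its median move, 12.4 kcal/mol, is at least twice the gap's, 0.5 kcal/mol; the 1.0 kcal/mol comes from the spread of the gaps' moves and says nothing of the error of the harmonic treatment.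

For this pair the gap's move is 0.3 kcal/mol: within the 1.0 kcal/mol that covers eight cases of ten; the pair's order holds: the (methoxycarbonyl)methyl member has the lower barrier in electronic energy and in free energy.

How often such an estimate holds was counted on some computed cases of the class; for further cases it may hold less often.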